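Which bonds change in the step `c1cc([C@:11]23[CH:2]=[CH:10][C@H:3]([CH:7]=[CH:5]2)[CH2:9][CH2:6]3)ccn1>>c1cc(-[c:11]2[cH:2][cH:10][cH:3][cH:7][cH:5]2)ccn1.[CH2:9]=[CH2:6]`, and where does its barrier stand among the barriers of its class?

C11-C6 and C3-C9 are the two bonds that have to break, and no bond has to be made between atoms that are unbonded in the reactant. The step drawn here, read from left to right, is a retro-Diels-Alder loss of an alkene from a bicyclooctadiene to an arene.

The reactant `c1cc([C@:11]23[CH:2]=[CH:10][C@H:3]([CH:7]=[CH:5]2)[CH2:9][CH2:6]3)ccn1` has a skeleton of eight carbon atoms with C11 and C3 as its two bridgeheads. Three bridges of two carbon atoms each join these bridgeheads. C2 and C10 form the first bridge, with C2-C10 drawn as a double bond. C5 and C7 form the second, with C7-C5 drawn as a double bond. C6 and C9 form the third, a saturated bridge of two methylene groups. C11 is bonded to C2, C5 and C6, and C3 is bonded to C10, C7 and C9. Any two bridges make up a six-membered ring with the bridgeheads. C11 carries the one substituent, a pyridine ring attached through the ring carbon opposite its nitrogen, while C3 bears a hydrogen. C2, C10, C5 and C7 each bear one hydrogen.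

With C11-C6 and C3-C9 broken, the saturated bridge departs as ethene, `[CH2:9]=[CH2:6]`, and C9-C6 rises to a double bond. C11-C2, C11-C5, C10-C3 and C3-C7 gain double-bond character, and C2-C10 and C7-C5 cease to be localised double bonds. What is new in `[cH:3]1[cH:10][cH:2][c:11](-c2ccncc2)[cH:5][cH:7]1` is a benzene ring, with the pyridine ring on C11 and a hydrogen on C3.

Both barriers are electronic energies in the gas phase, counted from the reactant at its lowest located minimum, on geometries from B3LYP-D3(BJ)/def2-SVP. Between B3LYP/def2-SVP and B3LYP-D3(BJ)/def2-SVP this step's barrier moves by -0.8 kcal/mol: from 27.2 kcal/mol to 26.4 kcal/mol. Over 113 steps of the class, computed alike, that change has a median of -1.1 kcal/mol; its middle eight tenths run from -1.5 kcal/mol to -0.8 kcal/mol: this step lies at the upper edge of that span. A next step of this class computed alike: its barrier at B3LYP/def2-SVP plus the class's median, give or take 0.4 kcal/mol, is what to expect at B3LYP-D3(BJ)/def2-SVP: it held in eight of ten or more of these steps. This step's own sum, 26.1 kcal/mol, misses its barrier at B3LYP-D3(BJ)/def2-SVP by 0.3 kcal/mol: within the allowance; without the median added the miss is 0.8 kcal/mol; this step is one of the 113 steps counted.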